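Four paths start from the same two molecules, the diene `Cl[C:9]1=[CH:4][CH:8]=[CH:2]C1` and the dienophile `COC(=O)[C:1](Cl)=[CH2:5]`, and they differ in which carbons pair up and in the name of the transition state, endo or exo. The diene unit runs through C9, C4, C8 and C2: C9 carries the chlorine and C2 a hydrogen. In the dienophile, C1 carries chlorine and the ester group, and C5 is the methylene end. On the two ortho paths C9-C1 and C2-C5 form, joining the two chlorine-bearing carbons to each other. On the two meta paths C9-C5 and C2-C1 form. With either pairing, the reacting atoms form a ring of six atoms at the transition state. In the same step C4-C8 rises to a double bond, while C9-C4, C8-C2 and C1-C5 each drop to a single bond. The endo ortho path, with its labels, is `Cl[C:9]1=[CH:4][CH:8]=[CH:2]C1.COC(=O)[C:1](Cl)=[CH2:5]>>COC(=O)[C@:1]1(Cl)[C@@:9]2(Cl)C[C@H:2]([CH:8]=[CH:4]2)[CH2:5]1`.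

By bond order is meant the Wiberg bond order in the IAO basis, at B3LYP-D3(BJ)/def2-SVP. How far has each new bond come at each transition state, and which has come further, the bond to the methylene end C5 or the bond to C1? How high is each barrier? Does the choice of pairing, or of endo against exo, leave a gap between the paths?

The endo ortho path brings C9 towards C1 and C2 towards C5. C9-C1 has covered 20% of the way to its product bond order at the transition state of the endo ortho path, and C2-C5 has covered 51% of the way to its product bond order. On average the two forming bonds stand at 35% of their change in bond order. For the height of this path, the level is ωB97M-V/def2-TZVP//B3LYP-D3(BJ)/def2-SVP in the gas phase and the energies are given in electronic energy, unless something else is named; a barrier is counted from the separated molecules. The endo ortho path has a barrier on the endo ortho path of 12.5 kcal/mol in electronic energy above the separated molecules at ωB97M-V/def2-TZVP//B3LYP-D3(BJ)/def2-SVP in the gas phase.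

The endo meta path keeps the endo name and swaps the pairing: C9 meets C5, and C2 meets C1. C9-C5 has covered 47% of the way to its product bond order at the transition state of the endo meta path, and C2-C1 has covered 27% of the way to its product bond order. On average the two forming bonds stand at 37% of their change in bond order. For this path the calculation arrives at a barrier on the endo meta path of 13.1 kcal/mol in electronic energy above the separated molecules at ωB97M-V/def2-TZVP//B3LYP-D3(BJ)/def2-SVP in the gas phase.

The exo ortho path returns to the ortho pairing under the exo name, with C9-C1 and C2-C5 as its new bonds. C9-C1 has covered 19% of the way to its product bond order at the transition state of the exo ortho path, and C2-C5 has covered 51% of the way to its product bond order. On average the two forming bonds stand at 35% of their change in bond order. Here the computed value is a barrier on the exo ortho path of 11.9 kcal/mol in electronic energy above the separated molecules at ωB97M-V/def2-TZVP//B3LYP-D3(BJ)/def2-SVP in the gas phase.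

The exo meta path takes the meta pairing under the exo name, with C9-C5 and C2-C1 as its new bonds. C9-C5 has covered 49% of the way to its product bond order at the transition state of the exo meta path, and C2-C1 has covered 26% of the way to its product bond order. On average the two forming bonds stand at 37% of their change in bond order. This path shows a barrier on the exo meta path of 12.9 kcal/mol in electronic energy above the separated molecules at ωB97M-V/def2-TZVP//B3LYP-D3(BJ)/def2-SVP in the gas phase.

What separates the two ortho paths, endo and exo? The barrier in electronic energy above the separated molecules at ωB97M-V/def2-TZVP//B3LYP-D3(BJ)/def2-SVP in the gas phase of the exo ortho path and that of the endo ortho path lie 0.6 kcal/mol apart, which counts as about the same. The exo ortho path and the endo ortho path lie too close to name a winner. Across the whole series the calculation finds a range of 1.2 kcal/mol between the lowest and the highest value of the barrier in electronic energy above the separated molecules at ωB97M-V/def2-TZVP//B3LYP-D3(BJ)/def2-SVP in the gas phase in the series. The endo ortho and exo meta paths differ in both pairing and name, and the barrier in electronic energy above the separated molecules at ωB97M-V/def2-TZVP//B3LYP-D3(BJ)/def2-SVP in the gas phase on the endo ortho path, 12.5 kcal/mol, and that on the exo meta path, 12.9 kcal/mol, are about the same. The exo ortho and endo meta paths differ in both as well, and going from the exo ortho path to the endo meta path raises the barrier in electronic energy above the separated molecules at ωB97M-V/def2-TZVP//B3LYP-D3(BJ)/def2-SVP in the gas phase by 1.2 kcal/mol, from 11.9 kcal/mol to 13.1 kcal/mol.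

Where along the way do the transition states stand? The transition state is early in all four paths. How evenly are the two new bonds made? In rising order of the synchronicity at the transition state: the exo ortho path, 0.55, and the endo ortho path, 0.56, about the same; the exo meta path, 0.69, and the endo meta path, 0.73, about the same. And which bond has come further in each case? For the ortho pairing, C2-C5 is further along than C9-C1 at the transition state of the endo ortho path, and C2-C5 is further along than C9-C1 at the transition state of the exo ortho path. For the meta pairing, C9-C5 is further along than C2-C1 at the transition state of the endo meta path, and C9-C5 is further along than C2-C1 at the transition state of the exo meta path.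

The four products remain. The endo ortho product `COC(=O)[C@@]1(Cl)C[C@H]2C=C[C@]1(Cl)C2` comes with a reaction energy of -30.5 kcal/mol in electronic energy between the separate, relaxed molecules of the two sides at ωB97M-V/def2-TZVP//B3LYP-D3(BJ)/def2-SVP in the gas phase on the endo ortho path. The endo meta product `COC(=O)[C@@]1(Cl)C[C@@]2(Cl)C=C[C@@H]1C2` comes with a reaction energy of -33.6 kcal/mol in electronic energy between the separate, relaxed molecules of the two sides at ωB97M-V/def2-TZVP//B3LYP-D3(BJ)/def2-SVP in the gas phase on the endo meta path. The exo ortho product `COC(=O)[C@@]1(Cl)C[C@@H]2C=C[C@@]1(Cl)C2` comes with a reaction energy of -30.6 kcal/mol in electronic energy between the separate, relaxed molecules of the two sides at ωB97M-V/def2-TZVP//B3LYP-D3(BJ)/def2-SVP in the gas phase on the exo ortho path. The exo meta product `COC(=O)[C@]1(Cl)C[C@@]2(Cl)C=C[C@@H]1C2` comes with a reaction energy of -32.6 kcal/mol in electronic energy between the separate, relaxed molecules of the two sides at ωB97M-V/def2-TZVP//B3LYP-D3(BJ)/def2-SVP in the gas phase on the exo meta path.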